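`c12c(cccc1)c[c:2](sc2=O)[C:3]([NH:6][c:1]1[cH:7]c(C)on1)=[O:5]`

Beside the moving bond C3-N6 we have two groups on each end. On N6 sit the hydrogen H6 and the carbon C1 of a five-membered isoxazole ring that carries a methyl group. On C3 sit the carbonyl oxygen O5 and the carbon C2 of a six-membered sulfur-containing ring fused to a benzene ring. We draw it: `c12c(cccc1)c[c:2](sc2=O)[C:3]([NH:6][c:1]1[cH:7]c(C)on1)=[O:5]`.

The step is a rotation around the bond from carbon to nitrogen of an N-aryl amide. The drawing leaves several questions open, and we need one consistent source to answer them. Behind both energies and geometries stands OrbMol v2, a neural network potential. Which group faces O5 at each stage? Does N6 stay flat on the way round? Does C3-N6 stretch as it turns? Do the rings on either side join the motion? How tall is the barrier, and where does the end sit against the start?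

We take the groups on N6 first. C1 and H6 trade places: C1 is on the side of O5 at the start, H6 at the end. At the start the torsion angle O5-C3-N6-H6 is about 175°, at the saddle point 66°, at the end about 10°. The torsion O5-C3-N6-C1 reads -62° in the transition structure, against about 0° at the start and about -160° at the end. At the saddle point both groups on N6 lean toward O5, one on each face of the carbonyl plane.

Now we go to the bonds at C3. At the saddle point C3-N6 stands at 1.44 Å; it is 1.37 Å at the start and 1.37 Å at the end. C3-O5 is 1.21 Å at the start, 1.20 Å at the transition state and 1.21 Å at the end.

Next we put our attention on N6 itself. At the start the sum of the three bond angles at N6 is 360°, at the saddle point about 340°, at the end 359°.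

Then we follow the isoxazole ring. At the start the departure from flat about C1-N6 is about 5°, at the transition state about 40°, at the end about 20°. A turn about C1-N6 comes with the motion.

The sulfur-containing ring is our last stop on the drawing. At the transition state C3-C2 measures 1.49 Å; it is 1.51 Å at the start and 1.50 Å at the end. C3-C2 turns as well on the way.

We turn now to the energies and write our conventions on the board. The potential imitates ωB97M-V/def2-TZVPD. We keep one convention for every figure that follows. The zero is the first minimum, in gas-phase electronic energy, unless said otherwise. We find a barrier of 15.2 kcal/mol in electronic energy. The path was followed from one starting conformer. The step ends 5.2 kcal/mol above its start in electronic energy. We also find a return barrier of 10.0 kcal/mol in electronic energy.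

We add to the board a barrier of 15.2 kcal/mol in free energy at 298 K, low modes after Grimme. The free energy of the step at 298 K comes to 5.1 kcal/mol. One last note goes in the corner of the board. Only one of the two ways over the top was computed.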